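A: Take the drawing: `C1N(Cc2c(O1)c(cc(Cl)c2)Cl)CC[N:6]1Cc2cc(cc(Cl)c2OC1)Cl.C(=C)[CH2:5][Br:3]>>C=C[CH2:5][N@@+:6]1(CCN2COc3c(Cl)cc(Cl)cc3C2)COc2c(Cl)cc(Cl)cc2C1.[Br-:3]`. N6 is a tertiary ring nitrogen. It bears three carbons: a ring methylene bound to oxygen, a ring methylene bound to the benzene ring, and the two-carbon chain to a second ring nitrogen of the same kind. Each of the two benzene rings carries two chlorines.

B: And the other reactant?

A: C5 is a methylene that carries Br3 on one side and a vinyl group on the other.

B: Which bonds change?

A: N6-C5 forms and C5-Br3 breaks. In the product N6 bears four carbons and a formal positive charge, and bromide stands apart. The second ring nitrogen keeps its three carbons. As drawn, the step is an SN2 attack on an alkyl halide by a tertiary amine.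

B: So what is open? I want to know how long each of the two bonds is at the transition state, and whether N6, C5 and Br3 stand in a line there. What is the reference for the breaking bond?

A: The calculation shows C5-Br3 at 1.96 Å in the path's first minimum. The saddle point shows N6-C5 at 1.95 Å and C5-Br3 at 2.60 Å at the transition state, with N6-C5-Br3 at 161° at the saddle. For the new bond in the product, the computed structure has N6-C5 of length 1.52 Å at the end of the path.

B: Lengths of two different bonds are awkward to set side by side. What is there on the bonding?

A: For the bonding, GFN2-xTB gave both the charges and the Wiberg bond orders. The saddle point has an N6-C5 bond order of 0.36 at the transition state and a C5-Br3 bond order of 0.43.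

B: Which partner gives charge, and which receives it?

A: The substrate has given up charge at the transition state, and the allyl bromide has taken up charge at the saddle point.

B: How high is the step?

A: The neural network potential OrbMol v2 gave both geometries and energies. Note that values are gas-phase electronic energy, measured from the isolated molecules, save where noted. The computation gives a barrier that comes to 25.8 kcal/mol. The barrier is that of one initial conformer. The potential approximates ωB97M-V in def2-TZVPD.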